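`COC(=O)[C:1]1=[CH:2][C@@H:3]2[C@@H](CC#N)C[C@H:8]1[O:4][C:5]2=O`

The methyl ester hangs on C1, and a cyanomethyl arm hangs on the ring carbon next to C3, in the step `COC(=O)[C:1]1=[CH:2][C@@H:3]2[C@@H](CC#N)C[C@H:8]1[O:4][C:5]2=O>>COC(=O)[C:1]1=[CH:8]C[C@H](CC#N)[CH:3]=[CH:2]1.O=[C:5]=[O:4]`. The step drawn here, read from left to right, is a retro-Diels-Alder loss of carbon dioxide from the bicyclic adduct of a 2-pyrone and an alkene. The left side is one molecule, `COC(=O)[C:1]1=[CH:2][C@H:3]2[C:5](=O)[O:4][C@@H:8]1C[C@@H]2CC#N`, a bridged lactone with C3 and C8 as bridgeheads and three bridges of two atoms each between them. One bridge holds the double bond between C1 and C2, one is the lactone link of C5 and O4, with C5 as its carbonyl carbon, and the third is the pair of saturated carbons with the cyanomethyl arm on one of them. Each bridgehead carries one hydrogen and one end of the lactone link: C3 is bonded to C5, and C8 to O4. The right side is two molecules. One is `COC(=O)[C:1]1=[CH:8]C[C@H](CC#N)[CH:3]=[CH:2]1`, a cyclohexadiene, a single six-membered carbon ring with two double bonds in conjugation. The other is `O=[C:5]=[O:4]`, carbon dioxide, built from C5, O4 and the carbonyl oxygen on C5. Two bonds are gone on the product side: C3-C5 breaks and C8-O4 breaks. In the ring, C3-C2 rises to a double bond, C1-C8 rises to a double bond, and C2-C1 drops to a single bond. O4-C5 rises to a double bond. The ester group now stands on a carbon of the new double bond to C8. A single level serves throughout, B3LYP-D3(BJ)/def2-SVP in the gas phase, for geometries and harmonic frequencies too; throughout this class one molecule becomes two; both reaction energies are taken between the separate, relaxed molecules of the two sides, the reactant side's energy being taken off the product side's. For this step the calculation gives a reaction energy of -4.0 kcal/mol in electronic energy and of -7.6 kcal/mol with zero-point energy: its correction is -3.6 kcal/mol. The correction is a change in zero-point energy, the energy that every vibration keeps even at absolute zero: two molecules made from one have fewer vibrations together than the one had. Class aside, over 8,144 computed steps in which one molecule becomes two, none larger than 24 non-hydrogen atoms, around a median of -3.8 kcal/mol, four in five of the corrections lie from -5.0 kcal/mol to -2.4 kcal/mol; for a step whose class is not counted, that gives: electronic reaction energy less 3.8 kcal/mol, margin 1.4 kcal/mol. Among 384 counted steps of this class the median correction is -3.6 kcal/mol; -3.8 kcal/mol to -3.1 kcal/mol holds four in five; this step lies inside that range. Knowing the class sharpens the estimate: take 3.6 kcal/mol off the electronic reaction energy of a further step to reach the one with zero-point energy, margin 0.5 kcal/mol, as far as that range reaches from the median; what the margin covers is the correction's spread, not the error of a reaction energy. On this step, by the count of molecules alone, -4.0 kcal/mol less 3.8 kcal/mol gives -7.8 kcal/mol, 0.2 kcal/mol from the computed -7.6 kcal/mol: inside the count's margin of 1.4 kcal/mol. The class's rule on this step: -4.0 kcal/mol less 3.6 kcal/mol gives -7.6 kcal/mol, which is the computed value to the tenth; of the two the class's rule lands nearer.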